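`FC(F)(F)[S@@:4](=[O:2])[S:3][CH:6]1CCCC1`

Five atoms make up the ring in which the bonds change: C6, S3, S4, O2 and H6. The step as drawn runs `FC(F)(F)[S@@:4](=[O:2])[S:3][CH:6]1CCCC1>>FC(F)(F)[S:4][OH:2].C1CC[C:6](=[S:3])C1`. In the reactant, S4 carries the trifluoromethyl group, holds O2 by a double bond and is joined to S3. S3 in turn stands on C6, a carbon of the saturated carbon ring, and C6 bears H6. The step drawn here, read from left to right, is a syn elimination of a thiosulfinate over five centres, giving a thiocarbonyl compound and a sulfenic acid.

Walk around the ring and the drawn changes can be read off. H6 leaves C6 and goes to O2, so H6-O2 is the new bond and H6-C6 breaks. S3-S4 breaks too, and that link between the two sulfur atoms is what splits the one molecule into two. One bond forms and two break. On the carbon side, C6-S3 rises to a double bond, and the thiocarbonyl compound `[S:3]=[C:6]1CCCC1` keeps the carbon ring intact. On the other side, S4-O2 drops to a single bond, and the sulfenic acid `[OH:2][S:4]C(F)(F)F` holds the former H6 on O2. The trifluoromethyl group stays on S4 throughout the drawn change.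

The path can now be followed from the reactant end. Here the level is B3LYP-D3(BJ)/def2-SVP in the gas phase, energies are told in electronic energy and a barrier is measured from the minimum at the reactant end of the path, save where something else is named; the charges are IAO charges and the bond orders are of Wiberg's kind, in the IAO basis. Look at H6 between C6 and O2, and at the pair S3 and S4: once 51% of the stretch of the path in which the bonds change lies behind, the electronic energy at B3LYP-D3(BJ)/def2-SVP in the gas phase has come to 12.0 kcal/mol above the minimum at the reactant end of the path; H6-O2 measures 1.53 Å (bond order 0.19), H6-C6 measures 1.15 Å (0.71), S3-S4 measures 2.55 Å (0.54).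

Where on the path does the transition state lie? The transition state is reached at 63% of the stretch of the path in which the bonds change.

How far have the changes in the ring come there? Judged by how far the bond changes have come at the transition state, 51% on average (under 40% early, over 60% late), the transition state is central; the per cent of the stretch says where it lies on the way, which is another measure. Along the path the bonds change in one stage.

How high does that saddle point stand? The climb comes out as a barrier of 14.9 kcal/mol in electronic energy above the minimum at the reactant end of the path at B3LYP-D3(BJ)/def2-SVP in the gas phase. Beside it stands a barrier of 27.5 kcal/mol in electronic energy above the minimum at the reactant end of the path at ωB97M-V/def2-TZVP//B3LYP-D3(BJ)/def2-SVP in the gas phase.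

On the product side of the saddle point, look once more at H6, with O2 and C6 on either hand, and at the pair S3 and S4: once 99% of the stretch of the path in which the bonds change lies behind, the electronic energy at B3LYP-D3(BJ)/def2-SVP in the gas phase has come to 2.4 kcal/mol above the minimum at the reactant end of the path; H6-O2 measures 0.99 Å (bond order 0.79), H6-C6 measures 1.90 Å (0.07), S3-S4 measures 2.83 Å (0.11). The point at 99% of that stretch is not the path's end: its energy stands 12.0 kcal/mol above the minimum at the product end of the path. The calculation gives a reaction energy of -9.6 kcal/mol in electronic energy between the minima at the two ends of the path at B3LYP-D3(BJ)/def2-SVP in the gas phase. Oxidised sulfur needs a larger basis than def2-SVP. B3LYP-D3(BJ)/def2-SVP puts this step's reaction energy too low: on the same geometries ωB97M-V/def2-TZVP gives -0.2 kcal/mol.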